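In the reactant of `O=[S:6]1(=O)[CH2:9][CH:7]=[C:3](C2CC2)[CH2:2]1>>O=[S:6]=O.C1CC1[C:3]([CH:7]=[CH2:9])=[CH2:2]`, a cyclopropyl group stands on C3, and two oxygens stand on the sulfur S6. The ring itself has five members: S6, C9, C7, C3 and C2, in that order. The two carbons bonded to sulfur, C9 and C2, are methylene groups with two hydrogens each. C7 carries one hydrogen, C3 carries none, and the double bond of the ring joins these two. The two neighbours of S6 are therefore different as drawn: C2 is bonded to the carbon with the cyclopropyl group, C9 to the carbon with the hydrogen. No atom bears a formal charge on either side of the arrow.

Now read across the arrow. The sulfur keeps both its oxygens and stands free as `O=[S:6]=O`. For that, C9-S6 and C2-S6 must break, and no new bond forms between atoms that were apart. The four carbons C2, C3, C7 and C9 remain as an open chain in `[CH2:9]=[CH:7][C:3](=[CH2:2])C1CC1`, with C3 and C7 at its inner positions and C2 and C9 as its methylene ends. Counting valences along that chain gives the rest: C9-C7 rises to a double bond, C3-C2 rises to a double bond, and C7-C3 drops to a single bond. The one double bond of the ring thus gives way to two, one on each side of the bond that was double. The three-membered ring of the cyclopropyl group stays whole and stays on C3, now an inner carbon of the diene. One neutral ring gives two neutral molecules. How high the barrier to this opening stands is for the calculation to say.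

Energies are electronic, at B3LYP-D3(BJ)/def2-SVP; the barrier is counted from the minimum at the reactant end of the path; each number in a solvent rests on single points at the gas-phase geometries and is set against the gas phase; 0.5 kcal/mol or less counts as about the same. For this step the calculation arrives at a barrier of 18.9 kcal/mol in the gas phase. For acetonitrile, the conductor-like model raises the barrier by 1.6 kcal/mol; SMD raises it by 1.7 kcal/mol. For toluene, the conductor-like model raises the barrier by 1.0 kcal/mol; SMD raises it by 1.1 kcal/mol. Acetonitrile leaves the barrier 0.6 kcal/mol above where toluene leaves it, both in the conductor-like model. By charge is meant the IAO charge. The labelled atoms are the sulfur S6 and the ring carbons C2, C3, C7 and C9: C9-S6 and C2-S6 break, C9-C7 and C3-C2 each rise to a double bond, and C7-C3 drops to a single bond. At the transition state the labelled atoms bear 0.63 e less charge, signs aside, than at the reactant end of the path. Of every 100 steps computed alike whose labelled atoms bear over 0.10 e less charge, signs aside, at the transition state, acetonitrile in the conductor-like model lowers the barrier in 31, leaves it about the same in 36 and raises it in 33: this step is one of the 33 with the higher barrier; in SMD acetonitrile raises this step's barrier. On the same geometries the more reliable ωB97M-V/def2-TZVP gives this step a gas-phase barrier of 34.4 kcal/mol.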